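Read the groups around the reacting atoms in the reaction as drawn: `C[C@H]1[C@H](CO)[C@H:3]2[CH:5]=[CH:4][C@@H:7]1[C:6](=O)[O:9]2>>O=[C:6]=[O:9].C[C@H]1[C@H](CO)[CH:3]=[CH:5][CH:4]=[CH:7]1`. The step drawn here, read from left to right, is a retro-Diels-Alder loss of carbon dioxide from the bicyclic adduct of a 2-pyrone and an alkene. In the reactant, `C[C@H]1[C@H](CO)[C@H:3]2[CH:5]=[CH:4][C@@H:7]1[C:6](=O)[O:9]2`, C7 carries one hydrogen and the carbonyl carbon C6, and its neighbour on the saturated bridge bears a methyl group. C3 carries one hydrogen and the ring oxygen O9, and its neighbour on the saturated bridge bears a hydroxymethyl group. C6 and O9 make up the ester bridge, with C6 holding its carbonyl oxygen. C4 and C5 make up the alkene bridge, each with one hydrogen, C4 bonded to C7 and C5 bonded to C3. The product side has two separate molecules. One is carbon dioxide, `O=[C:6]=[O:9]`, built from C6, O9 and the carbonyl oxygen. The other is `C[C@@H]1[CH:7]=[CH:4][CH:5]=[CH:3][C@H]1CO`, a six-membered carbon ring with two double bonds and the methyl and hydroxymethyl groups on neighbouring carbons. Two bonds break: C7-C6 breaks and C3-O9 breaks. No new bond joins two atoms that were apart in the reactant. O9-C6 rises to a double bond. C5-C3 rises to a double bond, C7-C4 rises to a double bond, and C4-C5 drops to a single bond.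

Only the level of the energy changes: the geometries are those of B3LYP-D3(BJ)/def2-SVP; each reaction energy is taken between the separate, relaxed molecules of the two sides; all energies are electronic energies in the gas phase. The reaction energy of this step is -0.8 kcal/mol at B3LYP-D3(BJ)/def2-SVP, -0.5 kcal/mol at ωB97M-V/def2-TZVP, a shift of +0.3 kcal/mol. For this class (384 counted steps), the median shift is +1.5 kcal/mol and eight of ten fall between +0.7 kcal/mol and +2.7 kcal/mol; among those counted, this step lies under that span. For a further step of this class, its reaction energy at B3LYP-D3(BJ)/def2-SVP plus 1.5 kcal/mol stands for the one at ωB97M-V/def2-TZVP, with a margin of 1.2 kcal/mol, as far as that span reaches from the median; that margin is on the change of level alone. For this step the rule yields -0.8 kcal/mol plus 1.5 kcal/mol, that is 0.7 kcal/mol; the value computed at ωB97M-V/def2-TZVP is -0.5 kcal/mol, a gap of 1.2 kcal/mol, inside the margin; a step beyond the span's end nearer the median can still lie inside the margin, which is the span's longer side.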